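Before any numbers, I look at what hangs on this bicycle. In `C[C@@:6]12[N:3]=[N:11][C@@H:4]([N:8]=[N:10]1)[C:9](C)=[CH:1]2` the bridgehead C6 carries a methyl group and the other bridgehead, C4, carries a hydrogen. C9, right beside C4, holds the second methyl group, and C1, right beside C6, holds a hydrogen. Three bridges of two atoms each join the bridgeheads: N3 and N11, N8 and N10, C9 and C1. Each nitrogen bridge is drawn with a double bond between its two atoms.

The step as drawn is `C[C@@:6]12[N:3]=[N:11][C@@H:4]([N:8]=[N:10]1)[C:9](C)=[CH:1]2>>C[c:6]1[n:3][n:11][cH:4][c:9](C)[cH:1]1.[N:8]#[N:10]`. As drawn, from left to right, this step is a retro-Diels-Alder loss of dinitrogen from the bicyclic adduct of an azine and an alkyne.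

Reading across the arrow, C6-N10 and N8-C4 break. N8 and N10 leave as dinitrogen. The other six atoms, C6, N3, N11, C4, C9 and C1, remain as one ring, `Cc1cnnc(C)c1`, and both methyl groups stay on it.

Anyone planning around this bicycle wants plain answers. How high is the barrier to losing dinitrogen? How much energy does the step give out? And how far does each number differ from level to level while the structures stay put?

The saddle point and the minima on both sides were optimised at B3LYP-D3(BJ)/def2-SVP; every other level here is a single point on those structures. Energies are given in electronic energy at B3LYP-D3(BJ)/def2-SVP in the gas phase and a barrier is counted from the reactant at its lowest located minimum, unless something else is named.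

For the loss of dinitrogen, the calculation gives a barrier that comes to 1.1 kcal/mol above the reactant at its lowest located minimum, in electronic energy at B3LYP-D3(BJ)/def2-SVP in the gas phase. Across the whole arrow stands a reaction energy that comes to -59.3 kcal/mol between the separate, relaxed molecules of the two sides, in electronic energy at B3LYP-D3(BJ)/def2-SVP in the gas phase.

Next in line is B3LYP-D3(BJ)/def2-TZVP, where only the basis set differs from the geometry's own level. The same saddle point now gives a barrier that comes to 0.7 kcal/mol above the reactant at its lowest located minimum, in electronic energy at B3LYP-D3(BJ)/def2-TZVP//B3LYP-D3(BJ)/def2-SVP in the gas phase. The whole arrow comes out as a reaction energy that comes to -63.3 kcal/mol between the separate, relaxed molecules of the two sides, in electronic energy at B3LYP-D3(BJ)/def2-TZVP//B3LYP-D3(BJ)/def2-SVP in the gas phase. Set against B3LYP-D3(BJ)/def2-SVP, B3LYP-D3(BJ)/def2-TZVP//B3LYP-D3(BJ)/def2-SVP moves the barrier, counted from the reactant at its lowest located minimum, by 0.4 kcal/mol: the two values count as about the same; both barriers are in electronic energy in the gas phase.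

Then comes M06-2X/def2-TZVP, another functional on that same basis set. On those geometries, the calculation arrives at a barrier that comes to 1.7 kcal/mol above the reactant at its lowest located minimum, in electronic energy at M06-2X/def2-TZVP//B3LYP-D3(BJ)/def2-SVP in the gas phase. Between the two sides of the arrow stands a reaction energy that comes to -63.0 kcal/mol between the separate, relaxed molecules of the two sides, in electronic energy at M06-2X/def2-TZVP//B3LYP-D3(BJ)/def2-SVP in the gas phase. Set against B3LYP-D3(BJ)/def2-SVP, M06-2X/def2-TZVP//B3LYP-D3(BJ)/def2-SVP moves the barrier, counted from the reactant at its lowest located minimum, by 0.6 kcal/mol: the two values count as about the same; both barriers are in electronic energy in the gas phase.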